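`C[CH2:9][CH2:7][O:1][C:3](C)=[O:8]`

The ring of atoms in which the bonds change holds six atoms at the saddle point, running H9, C9, C7, O1, C3, O8 and back to H9, and the reaction as drawn carries labels on all of them but the hydrogen: `C[CH2:9][CH2:7][O:1][C:3](C)=[O:8]>>C[CH:9]=[CH2:7].C[C:3](=[O:1])[OH:8]`. As drawn, from left to right, this step is an ester pyrolysis (syn elimination of an acid from a carboxylic or carbonic ester).

What goes in? A single molecule, `C[CH2:9][CH2:7][O:1][C:3](C)=[O:8]`, which is propyl acetate. Its acid part is an acetyl group: C3 bears a methyl group, has a double bond to O8 and has a single bond to O1. Its alcohol part is a straight chain of three carbons attached to O1. C7 is the methylene carbon bonded to O1, C9 is the methylene carbon next along the chain, and a methyl group on C9 ends it. H9 is one of the two hydrogens on C9.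

What comes out? Two molecules. One is propene, `C[CH:9]=[CH2:7]`, with a double bond between C9 and C7. The other is acetic acid, `C[C:3](=[O:1])[OH:8]`, with the former H9 on O8 and with O1 as the carbonyl oxygen on C3.

Which bonds change? One new bond appears: H9-O8 forms. Two bonds are lost: H9-C9 breaks and C7-O1 breaks. Three others change their order: C9-C7 rises to a double bond, O1-C3 rises to a double bond, and C3-O8 drops to a single bond. The hydrogen H9 thus passes from carbon to oxygen, the chain parts from the acid part, and the two oxygens trade places on C3: the one that was doubly bonded ends up bearing hydrogen, and the one that bore the chain ends up doubly bonded.

What do the reacting atoms carry beyond these bonds? Three of the six are carbons, two are oxygens and one is a hydrogen. C9 bears the methyl group and its second hydrogen, and both remain on it in propene. C7 bears two hydrogens and becomes the methylene end of the alkene. C3 bears its methyl group, which remains on it in the acid. O1 and O8 carry nothing besides their bonds to the reacting atoms.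

How far have the three forming and breaking bonds come at the saddle point of the path followed down to both ends, and where does this step stand among its like?

A bond's progress is the share made of its change in Wiberg bond order from end to end of the path; the energies, electronic, in the gas phase, at B3LYP-D3(BJ)/def2-SVP, count from the minimum at the reactant end of the path. 49.2 kcal/mol up to the saddle point, +12.0 kcal/mol from end to end of the path. The saddle point has H9-O8 at 1.31 Å (bond order 0.36), H9-C9 at 1.32 Å (bond order 0.46) and C7-O1 at 2.00 Å (bond order 0.37). On the mean the three forming and breaking bonds have come 53% of their way at the saddle point; the 54 steps of its class computed alike show a median of 53%, eight of ten between 50% and 55%: this step lies inside that span. Halved at the median of their reaction energies, +9.6 kcal/mol, these steps show a median of 52% at the saddle points of the less uphill half and of 54% in the other half: in this class the two halves do not part clearly; this step is of the more uphill half. Three classes computed alike, in the order of their median reaction energies, each with that median and with the median of how far the bonds have come at its saddle points: an intramolecular Diels-Alder reaction, 166 steps: -36.3 kcal/mol, 35%; a 1,3-dipolar cycloaddition of an azimine to an alkene, 45 steps: -26.9 kcal/mol, 39%; this step's class, 54 steps: +9.6 kcal/mol, 53%.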